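At the reactant end of the path, before any bond has started to change, both molecules are intact. The reaction as drawn is `[CH3:5][OH:3].C/[CH:6]=[N:9]/c1ccc(OC(F)(F)F)cc1>>[CH2:5]=[O:3].C[CH2:6][NH:9]c1ccc(OC(F)(F)F)cc1`. As drawn, from left to right, this step is an uncatalysed transfer of two hydrogens from an alcohol to an imine.

The alcohol `[CH3:5][OH:3]` is methanol, with a single carbon, C5, joined to the oxygen O3. O3 carries H3 as its only hydrogen, and C5 carries H5 along with two further hydrogens. The imine `C/[CH:6]=[N:9]/c1ccc(OC(F)(F)F)cc1` has a carbon-nitrogen double bond between C6 and N9. C6 bears a methyl group and one hydrogen. N9 bears a benzene ring and carries no hydrogen. That ring has six carbon atoms, and a trifluoromethoxy group stands on the ring carbon opposite the one joined to N9, so the group is para to the nitrogen. Its three fluorine atoms all sit on one carbon, and an oxygen links that carbon to the ring.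

Two bonds form and two break in this step, and all four involve a hydrogen. H5-C5 breaks and H5-C6 forms, so H5 passes from carbon to carbon. O3-H3 breaks and H3-N9 forms, so H3 passes from oxygen to nitrogen. Two further bonds change their order in the same step: C5-O3 rises to a double bond, and C6-N9 drops to a single bond. The product on the alcohol side is formaldehyde `[CH2:5]=[O:3]`, in which C5 keeps its two further hydrogens and O3 carries none. The product on the imine side is the secondary amine `C[CH2:6][NH:9]c1ccc(OC(F)(F)F)cc1`. There C6 bears the methyl group and two hydrogens, one of them the former H5, so an ethyl group stands on N9. N9 keeps its ring, with the trifluoromethoxy group in the same place, and now carries the former H3 as well. The question for this step is how far the four forming and breaking bonds have come at the saddle point of the path.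

At B3LYP-D3(BJ)/def2-SVP in the gas phase: electronic energies, counted from the complex of the two partners; a bond's progress is the share made of its change in Wiberg bond order between the path's two ends. The barrier comes to 31.2 kcal/mol, the reaction energy to +0.1 kcal/mol. At the saddle point H5-C6 measures 1.52 Å (bond order 0.34), H3-N9 measures 1.14 Å (bond order 0.61), H5-C5 measures 1.28 Å (bond order 0.59) and O3-H3 measures 1.38 Å (bond order 0.28). At the saddle point the four forming and breaking bonds have come 52% of their way on the mean; its class, 38 steps computed alike, has a median of 52%, with eight of ten from 49% to 56%: this step lies inside that span. Cut in two at their median reaction energy, +2.2 kcal/mol, these steps part so: the less uphill half has its saddle points at a median of 50%, the other half at 53%: in this class the bonds have come less far at the saddle points of the less uphill steps; this step is of the less uphill half. The 116 classes computed alike, cut in three by their median reaction energies: in the most downhill third (-107.7 kcal/mol to -31.9 kcal/mol) the classes' saddle points lie at a median of 27%, in the middle third at 40%, in the third at the uphill end (-6.0 kcal/mol to +37.8 kcal/mol) at 51%; this step's class, at +2.2 kcal/mol, is of the last third; for related steps textbooks know this direction, the more downhill the earlier the saddle point, as the Hammond postulate. Eight of ten or more of the steps of this step's class keep within 4 points of its median; allow for as much on a next step of the class; less far the less uphill that next step is.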